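Start with what is drawn. The dipole `N#C[C:3]#[N+:1][O-:2]` carries a cyano group on C3, with N1 formally positive and O2 formally negative. The alkene `CN(C)/[CH:5]=[CH:9]/C#N` has a dimethylamino group on C5 and a cyano group on C9. In the product `CN(C)[C@@H:5]1[C:3](C#N)=[N:1][O:2][C@H:9]1C#N` the bonds C3-C5 and O2-C9 are new bonds, C3-N1 drops to a double bond, and C5-C9 drops to a single bond. The product ring has five members.

The forecaster mistook C5 for the nucleophilic end, which in this alkene is C9, and so reasoned that C5 should attach to an electrophilic C3. It reasoned that the cyano group on the dipole and the amino group on the alkene would give a good orbital match, so the climb should be easier than for an unactivated pair. For the reaction energy, the forecaster argued that trading pi bonding for sigma bonds should release a lot of energy, and that the lost conjugation in both partners would trim this somewhat.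

Convention for these notes: energies are given in electronic energy at ωB97M-V/def2-TZVP//B3LYP-D3(BJ)/def2-SVP in the gas phase, unless something else is named, and a barrier is counted from the separated molecules. For this saddle point I get a barrier in electronic energy above the separated molecules at ωB97M-V/def2-TZVP//B3LYP-D3(BJ)/def2-SVP in the gas phase that comes to 19.7 kcal/mol. On that number, the blind forecast of 10.0 kcal/mol for the barrier in electronic energy above the separated molecules at ωB97M-V/def2-TZVP//B3LYP-D3(BJ)/def2-SVP in the gas phase was 9.7 kcal/mol too low. The other side of the step has a -35.1 kcal/mol reaction energy in electronic energy between the separate, relaxed molecules of the two sides at ωB97M-V/def2-TZVP//B3LYP-D3(BJ)/def2-SVP in the gas phase. The blind forecast of -45.0 kcal/mol for the reaction energy in electronic energy between the separate, relaxed molecules of the two sides at ωB97M-V/def2-TZVP//B3LYP-D3(BJ)/def2-SVP in the gas phase was 9.9 kcal/mol too low.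

Now the kinds of energy. Zero-point energy is the vibrational energy that a molecule keeps even in its lowest vibrational state. For this correction, going from electronic energy to electronic energy with zero-point energy at B3LYP-D3(BJ)/def2-SVP in the gas phase moves the barrier, counted from the separated molecules, by 0.0 kcal/mol, which counts as about the same. Next step along, going from electronic energy to enthalpy at B3LYP-D3(BJ)/def2-SVP in the gas phase moves the barrier, counted from the separated molecules, by 0.5 kcal/mol, which counts as about the same. With free energy things change: going from electronic energy to free energy (harmonic, 1 atm) at B3LYP-D3(BJ)/def2-SVP in the gas phase raises the barrier, counted from the separated molecules, by 11.4 kcal/mol. Treating the low modes differently, going from electronic energy to free energy (low modes after Grimme, 1 atm) at B3LYP-D3(BJ)/def2-SVP in the gas phase raises the barrier, counted from the separated molecules, by 12.0 kcal/mol. Changing the standard state as well leaves a barrier in free energy (low modes after Grimme, 1 M) above the separated molecules at ωB97M-V/def2-TZVP//B3LYP-D3(BJ)/def2-SVP in the gas phase that comes to 29.8 kcal/mol.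

Last, the starting point of the count. The two partners form a complex on the way in, and from there the same saddle point shows a barrier in electronic energy above the complex of the two partners at ωB97M-V/def2-TZVP//B3LYP-D3(BJ)/def2-SVP in the gas phase that comes to 24.4 kcal/mol. At the level of the geometry, counted from the complex of the two partners the barrier in electronic energy at B3LYP-D3(BJ)/def2-SVP in the gas phase is 6.2 kcal/mol higher than counted from the separated molecules. One caution: in a basis of this size each partner borrows the other's basis functions once the two are close, which lowers the complex and the transition state by a few kcal/mol against the separated molecules (basis-set superposition).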